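In `C[N+:9]([C-:4](OC(F)(F)F)[CH:1]=[CH2:6])=[CH2:5]>>C[N:9]1[C:4](OC(F)(F)F)=[CH:1][CH2:6][CH2:5]1`, C4 is bonded to N9 and C1 and bears a trifluoromethoxy group through its oxygen, N9 bears a methyl group, C1 bears one hydrogen, and C5 and C6 are methylene ends. As drawn, from left to right, this step is a 1,5-electrocyclisation of a C-vinyl azomethine ylide. The reactant is an open chain of five heavy atoms in the order C5, N9, C4, C1, C6, with a double bond at each end: N9-C5 and C1-C6. Formal charges stand on two neighbouring atoms of this chain, plus on N9 and minus on C4, and the molecule as a whole is neutral. The product is a five-membered ring of one nitrogen atom and four carbon atoms, and none of its atoms bears a formal charge. The one new bond is C5-C6, which joins the two methylene ends and closes the ring. No connection between atoms is lost. N9-C5 drops to a single bond, and C1-C6 drops to a single bond. C4-C1 rises to a double bond, which in the product stands between the carbon bearing the trifluoromethoxy group and the ring carbon bearing one hydrogen. The two levels differ in how the energy is computed, not in the structures: the geometries are those of B3LYP-D3(BJ)/def2-SVP; each reaction energy is taken between the reactant and the product, each at its lowest located minimum; electronic energies in the gas phase are used throughout. For this step the calculation gives a reaction energy of -38.6 kcal/mol at B3LYP-D3(BJ)/def2-SVP and of -36.1 kcal/mol at B3LYP-D3(BJ)/def2-TZVP, a shift of +2.5 kcal/mol. In this class, with 124 steps counted, the shift has its median at +2.9 kcal/mol; +2.3 kcal/mol to +3.9 kcal/mol holds eight of ten; this step, one of those counted, lies inside that span. As to a further step of the class, add 2.9 kcal/mol to its reaction energy at B3LYP-D3(BJ)/def2-SVP to estimate the one at B3LYP-D3(BJ)/def2-TZVP, with a margin of 1.0 kcal/mol (how far that span reaches from its median); it is the shift's spread that the margin measures: how near either level comes to the true value is another matter. Worked on this step, -38.6 kcal/mol plus 2.9 kcal/mol makes -35.7 kcal/mol; at B3LYP-D3(BJ)/def2-TZVP the calculation gives -36.1 kcal/mol; the difference, 0.4 kcal/mol, is inside the margin. On the same geometries the more reliable ωB97M-V/def2-TZVP gives this step a reaction energy of -46.8 kcal/mol.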